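`[c:4]1(c(=O)c2c(oc1)cc(cc2O)O)[C@@:8]1([OH:2])[CH2:7][C@H:5]([C@@H:3]([CH2:10][CH2:1]1)[OH:6])[OH:9]`

We begin with the groups on the moving ring: C8 holds a hydroxyl, O2, and also C4, a ring carbon of a fused pair of rings whose carbonyl sits beside it, while C3 and C5 hold the hydroxyls O6 and O9. Here is the whole molecule on our board: `[c:4]1(c(=O)c2c(oc1)cc(cc2O)O)[C@@:8]1([OH:2])[CH2:7][C@H:5]([C@@H:3]([CH2:10][CH2:1]1)[OH:6])[OH:9]` The atoms we follow are the ring carbons C8, C1, C10, C3, C5 and C7, and the fused pair stays outside that loop. No bond forms or breaks: this is a cyclohexane ring passing out of its chair. The chair is the one in which C4 on C8 is equatorial, O2 on C8 is axial, O6 on C3 is equatorial and O9 on C5 is equatorial. Whether this chair is the lower of the two was not computed. Energies and coordinates were taken from the neural network potential OrbMol v2.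

The forecaster first judged the starting chair comfortable: the large chromone-type group lay equatorial on C8, the hydroxyls on C3 and C5 could share a weak hydrogen bond, O2 could donate to the ring carbonyl across C4, and O2 met only light contacts with the axial hydrogens on C10 and C5. The forecaster then took unsubstituted cyclohexane as the baseline, its barrier set by torsional strain where the ring atoms approached a plane. The quaternary C8 seemed to add some resistance if it lay in the flattened section, as the aryl group had to eclipse neighbouring bonds, and the diol torsion had to change, which might weaken its contact. The forecaster therefore saw little lowering at the barrier and placed it slightly below or near the baseline. The end point looked different: O2 and O6 stood cis across the ring at C8 and C3, and a boat-like form could bring them together in a transannular hydrogen bond. That contact partly paid for the strain, even if O2 gave up some of its carbonyl contact or accepted from O6 instead, and the twist-boat was placed below the usual gap.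

Now we turn to the calculation and follow the ring along its path. A chair stands at the start and a twist-boat at the end. The total pucker of the ring goes from 0.57 Å in the chair to 0.59 Å at the top and to 0.76 Å in the twist-boat. The zero is the first minimum, with gas-phase electronic energy. The path climbs over a barrier of 9.5 kcal/mol. The path began from one initial conformer. The forecast of 10.0 kcal/mol for the barrier turned out 0.5 kcal/mol too high. The potential imitates ωB97M-V in def2-TZVPD. Counted from the start, the final form is 7.3 kcal/mol higher. On the board we also write 2.2 kcal/mol for the reverse step. The guess for end minus start, 4.0 kcal/mol, came out 3.3 kcal/mol too low. This is the first leg of a ring inversion; the way on to the other chair was not computed.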